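Look at the structures before anything else: `CC(C)C[C@H:7]([CH:9]=[CH2:6])[O:5][C:4](C)=[NH:3]>>CC(C)C/[CH:7]=[CH:9]/[CH2:6][NH:3][C:4](C)=[O:5]`. On the left, C7 carries an isobutyl group and one hydrogen, and it is bonded to O5. Next to C7 sits C9, joined by a double bond to C6, a terminal methylene end. O5 leads to C4, which bears a methyl group and a double bond to N3, and N3 holds one hydrogen.

What has to change? N3-C6 forms and O5-C7 breaks. On the way, C4-O5 rises to a double bond and N3-C4 drops to a single bond. C7-C9 rises to a double bond and C9-C6 drops to a single bond.

As drawn, from left to right, this step is a [3,3]-sigmatropic rearrangement of an allylic imidate to an amide (the Overman type).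

At the transition state the six atoms N3, C4, O5, C7, C9 and C6 form a ring, and you should picture it as a chair.

So how high should this climb be? The forecaster reasoned that a shift of this imidate kind should need elevated temperature when no metal is present. It argued that the nitrogen lone pair should ease the climb somewhat. And what about the energy of the step as a whole? The forecaster expected the step to run clearly downhill. It reasoned that the new amide group should bring a much stronger carbon-oxygen double bond. A terminal alkene that becomes an internal trans one should add further stabilisation.

Now you need to agree on what a number means. For this discussion, unless the sentence names something else, read every energy as electronic energy at ωB97M-V/def2-TZVP on geometries from B3LYP-D3(BJ)/def2-SVP in the gas phase and every barrier as measured from the reactant at its lowest located minimum.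

Start with the bare saddle point: the calculation finds a barrier of 40.4 kcal/mol in electronic energy above the reactant at its lowest located minimum at ωB97M-V/def2-TZVP//B3LYP-D3(BJ)/def2-SVP in the gas phase. As for the height of the climb, the blind forecast of 28.0 kcal/mol for the barrier in electronic energy above the reactant at its lowest located minimum at ωB97M-V/def2-TZVP//B3LYP-D3(BJ)/def2-SVP in the gas phase proved 12.4 kcal/mol too low.

Does that figure stay put when you change the kind of energy? With zero-point energy included, the saddle point sits at a barrier of 39.1 kcal/mol in electronic energy with zero-point energy above the reactant at its lowest located minimum at ωB97M-V/def2-TZVP//B3LYP-D3(BJ)/def2-SVP in the gas phase.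

What is the enthalpy of activation? It is the heat content of the saddle point minus that of the reactant, with zero-point and thermal vibrational energy counted in both.

For this step the enthalpy comes out as a barrier of 38.7 kcal/mol in enthalpy above the reactant at its lowest located minimum at ωB97M-V/def2-TZVP//B3LYP-D3(BJ)/def2-SVP in the gas phase. Moving on to free energy, you get a barrier of 40.2 kcal/mol in free energy (harmonic, 1 atm) above the reactant at its lowest located minimum at ωB97M-V/def2-TZVP//B3LYP-D3(BJ)/def2-SVP in the gas phase. Treating the low modes differently brings a barrier of 39.6 kcal/mol in free energy (low modes after Grimme, 1 atm) above the reactant at its lowest located minimum at ωB97M-V/def2-TZVP//B3LYP-D3(BJ)/def2-SVP in the gas phase. And the standard state? Changing it gives a barrier of 40.2 kcal/mol in free energy (harmonic, 1 M) above the reactant at its lowest located minimum at ωB97M-V/def2-TZVP//B3LYP-D3(BJ)/def2-SVP in the gas phase, and with the Grimme treatment a barrier of 39.6 kcal/mol in free energy (low modes after Grimme, 1 M) above the reactant at its lowest located minimum at ωB97M-V/def2-TZVP//B3LYP-D3(BJ)/def2-SVP in the gas phase.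

Where does the step lead? The path ends with a reaction energy of -24.9 kcal/mol in electronic energy between the minima at the two ends of the path at ωB97M-V/def2-TZVP//B3LYP-D3(BJ)/def2-SVP in the gas phase. The geometry level shows a reaction energy of -28.4 kcal/mol in electronic energy between the minima at the two ends of the path at B3LYP-D3(BJ)/def2-SVP in the gas phase. A further count gives a reaction energy of -15.9 kcal/mol in electronic energy between the reactant and the product, each at its lowest located minimum at ωB97M-V/def2-TZVP//B3LYP-D3(BJ)/def2-SVP in the gas phase.

The blind forecast of -18.0 kcal/mol for the reaction energy in electronic energy between the reactant and the product, each at its lowest located minimum at ωB97M-V/def2-TZVP//B3LYP-D3(BJ)/def2-SVP in the gas phase proved 2.1 kcal/mol too low.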